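Take a look at the step as drawn, `N#CC[SiH2:3][CH2:2][C:6]#[N:9]>>N#CC[SiH2:3][N:9]=[C:6]=[CH2:2]`, and begin on the left. What sits around the reacting atoms? Si3 carries two hydrogens and a methylene group that ends in a cyano group, an arm drawn alike on both sides of the arrow. Its remaining neighbour is the methylene carbon C2, and C2 carries the cyano group C6-N9.

Now read the right side. What has changed? N9 is bonded to silicon, and C2, C6 and N9 form a row joined by two double bonds. Which bonds must change? Si3-N9 forms and Si3-C2 breaks. As drawn, C2-C6 rises to a double bond, and C6-N9 goes from triple to double. The step drawn here, read from left to right, is a 1,3 shift of silicon from carbon to nitrogen in alpha-silyl nitriles.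

The saddle point and the minima on both sides were optimised at B3LYP-D3(BJ)/def2-SVP, and every other level here is a single point on those geometries. How high is the barrier, and how far does its number differ from one level to the next? What does the reaction energy read at each level? The setting, unless another is named: electronic energy, B3LYP-D3(BJ)/def2-SVP, the gas phase, with a barrier measured from the reactant at its lowest located minimum.

The calculation gives a barrier of 55.9 kcal/mol above the reactant at its lowest located minimum, in electronic energy at B3LYP-D3(BJ)/def2-SVP in the gas phase. Change the basis set and you have a barrier of 54.5 kcal/mol above the reactant at its lowest located minimum, in electronic energy at B3LYP-D3(BJ)/6-31G(d)//B3LYP-D3(BJ)/def2-SVP in the gas phase. What do the other levels give? The single points start with a barrier of 54.8 kcal/mol above the reactant at its lowest located minimum, in electronic energy at M06-2X/6-311+G(d,p)//B3LYP-D3(BJ)/def2-SVP in the gas phase. Next stands a barrier of 50.8 kcal/mol above the reactant at its lowest located minimum, in electronic energy at PBE0-D3(BJ)/def2-TZVP//B3LYP-D3(BJ)/def2-SVP in the gas phase. Then come a barrier of 52.9 kcal/mol above the reactant at its lowest located minimum, in electronic energy at ωB97M-V/def2-TZVP//B3LYP-D3(BJ)/def2-SVP in the gas phase and a barrier of 54.5 kcal/mol above the reactant at its lowest located minimum, in electronic energy at ωB97X-D/def2-TZVP//B3LYP-D3(BJ)/def2-SVP in the gas phase.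

Now the reaction energies, in the same order. The two ends of the step come out with an 8.7 kcal/mol reaction energy between the reactant and the product, each at its lowest located minimum, in electronic energy at B3LYP-D3(BJ)/def2-SVP in the gas phase and an 11.1 kcal/mol reaction energy between the reactant and the product, each at its lowest located minimum, in electronic energy at B3LYP-D3(BJ)/6-31G(d)//B3LYP-D3(BJ)/def2-SVP in the gas phase. Then you read an 11.9 kcal/mol reaction energy between the reactant and the product, each at its lowest located minimum, in electronic energy at M06-2X/6-311+G(d,p)//B3LYP-D3(BJ)/def2-SVP in the gas phase and an 8.3 kcal/mol reaction energy between the reactant and the product, each at its lowest located minimum, in electronic energy at PBE0-D3(BJ)/def2-TZVP//B3LYP-D3(BJ)/def2-SVP in the gas phase. The remaining pair is a 10.1 kcal/mol reaction energy between the reactant and the product, each at its lowest located minimum, in electronic energy at ωB97M-V/def2-TZVP//B3LYP-D3(BJ)/def2-SVP in the gas phase and a 9.8 kcal/mol reaction energy between the reactant and the product, each at its lowest located minimum, in electronic energy at ωB97X-D/def2-TZVP//B3LYP-D3(BJ)/def2-SVP in the gas phase.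

Now hold each barrier against the geometry's own level, one at a time. With the basis set changed, from B3LYP-D3(BJ)/def2-SVP to B3LYP-D3(BJ)/6-31G(d)//B3LYP-D3(BJ)/def2-SVP the barrier, counted from the reactant at its lowest located minimum, falls by 1.4 kcal/mol; both barriers are in electronic energy in the gas phase. Next in your order, from B3LYP-D3(BJ)/def2-SVP to M06-2X/6-311+G(d,p)//B3LYP-D3(BJ)/def2-SVP the barrier, counted from the reactant at its lowest located minimum, falls by 1.1 kcal/mol; both barriers are in electronic energy in the gas phase. Going on, from B3LYP-D3(BJ)/def2-SVP to PBE0-D3(BJ)/def2-TZVP//B3LYP-D3(BJ)/def2-SVP the barrier, counted from the reactant at its lowest located minimum, falls by 5.1 kcal/mol; both barriers are in electronic energy in the gas phase. Within the remaining pair of names, from B3LYP-D3(BJ)/def2-SVP to ωB97M-V/def2-TZVP//B3LYP-D3(BJ)/def2-SVP the barrier, counted from the reactant at its lowest located minimum, falls by 3.0 kcal/mol; both barriers are in electronic energy in the gas phase. And for its partner, from B3LYP-D3(BJ)/def2-SVP to ωB97X-D/def2-TZVP//B3LYP-D3(BJ)/def2-SVP the barrier, counted from the reactant at its lowest located minimum, falls by 1.4 kcal/mol; both barriers are in electronic energy in the gas phase.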